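`FC(F)(F)[CH:4]=[CH2:6].O=[N+]([O-])c1cccc([C:9](=[O:7])[O:8][OH:10])c1>>FC(F)(F)[C@H:4]1[CH2:6][O:10]1.O=[N+]([O-])c1cccc([C:9]([OH:7])=[O:8])c1`

`N#CC[CH:4]=[CH2:6].O=[N+]([O-])c1cccc([C:9](=[O:7])[O:8][OH:10])c1>>N#CC[C@H:4]1[CH2:6][O:10]1.O=[N+]([O-])c1cccc([C:9]([OH:7])=[O:8])c1`

As drawn, from left to right, either reaction is an epoxidation of an alkene by a peracid (the Prilezhaev reaction).

One group separates the two reactions: C4 of the alkene carries a trifluoromethyl group in the trifluoromethyl member and a cyanomethyl group in the cyanomethyl member. In each member this group stands directly on C4, an atom that gains a bond to oxygen. In the trifluoromethyl member, the carbon attached to C4 bears three fluorine atoms. In the cyanomethyl member, the attached atom is a methylene carbon bearing the cyano group, which lies further off from C4. The alkene is a trifluorinated propene in the trifluoromethyl member and allyl cyanide in the cyanomethyl member. In both, C4 is doubly bonded to C6, a terminal methylene end. The oxidant is the same in both members: a peroxybenzoic acid whose ring carries a nitro group meta to the peracid group. That group consists of the carbonyl carbon C9, the carbonyl oxygen O7, the peroxide oxygen O8 and the terminal oxygen O10, which bears H10. Three bonds form and two break in each reaction: C6-O10 forms, C4-O10 forms, H10-O7 forms, O10-O8 breaks and O10-H10 breaks. C6-C4 drops to a single bond, C9-O7 drops to a single bond, and O8-C9 rises to a double bond. One product is an epoxide whose ring holds C4, C6 and O10, with the varied group on C4. The other is meta-nitrobenzoic acid, in which O7 carries the former H10 and O8 is the carbonyl oxygen.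

One set of geometries, from the gas phase, serves both media; at 1.0 kcal/mol or less a gap counts as too close to call; a barrier means, for both members, the height above the separated molecules; the numbers compared are electronic energies at B3LYP-D3(BJ)/def2-SVP. The trifluoromethyl member's barrier stands at 16.5 kcal/mol and the cyanomethyl member's at 13.5 kcal/mol in the gas phase: the two lie 3.0 kcal/mol apart, and the cyanomethyl member has the lower barrier. The trifluoromethyl member comes to a barrier of 14.9 kcal/mol in a conductor-like polarizable continuum model of acetonitrile, the cyanomethyl member to one of 11.6 kcal/mol, a gap of 3.3 kcal/mol with the cyanomethyl member as the lower. Between the gas phase and the conductor-like model of acetonitrile the two barriers move by -1.6 kcal/mol (the trifluoromethyl member) and -1.9 kcal/mol (the cyanomethyl member): the gap (the cyanomethyl member's barrier less the trifluoromethyl member's) goes from -3.0 kcal/mol to -3.3 kcal/mol and so moves by 0.3 kcal/mol. Among 539 counted pairs that 397 reactions of the class form, a gap moves by 0.5 kcal/mol in the median where a barrier moves by 1.7 kcal/mol (sizes alone), and by 1.3 kcal/mol or less in eight pairs of ten; the order that is called in the gas phase, in 380 pairs, stands in the conductor-like model of acetonitrile in 320, is turned round in 3 and is too close to call in 57; this pair is one of those counted. If a further pair of this class is in question, the gap in the conductor-like model of acetonitrile is estimated as the gap in the gas phase, plus or minus 1.3 kcal/mol in eight cases of ten; a single barrier is another matter: its median move, 1.7 kcal/mol, is at least twice the gap's, 0.5 kcal/mol; none of these numbers says how accurate the continuum model is. For this pair the gap's move is 0.3 kcal/mol: within the 1.3 kcal/mol that covers eight cases of ten; the pair's order holds: the cyanomethyl member has the lower barrier in the gas phase and in the conductor-like model of acetonitrile.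

How often such an estimate holds was counted on some computed cases of the class; for further cases it may hold less often.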